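`C/[N:2]=[C:9](\CC#N)[O:8][c:4]1ccccc1`

C4-N2 has to be made and C4-O8 has to be broken, with the labels read off `C/[N:2]=[C:9](\CC#N)[O:8][c:4]1ccccc1>>C[N:2]([C:9](CC#N)=[O:8])[c:4]1ccccc1`. The step drawn here, read from left to right, is a Chapman rearrangement.

Left side of the arrow, for when I come back to this: the reactant is a neutral open-chain imidate. C9 carries three groups: a double bond to N2, a single bond to O8, and a methylene carbon that bears the cyano group. N2 has a methyl group in addition to its double bond to C9. O8 links C9 to C4, and C4 is the ipso carbon of an unsubstituted phenyl ring. C4 is the one ring atom with a bond in play; the other five ring carbons carry hydrogen on both sides of the arrow. The methyl group, the methylene carbon and the cyano group stay outside the list of changing bonds.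

Reactant and product are isomers: no atom joins or leaves. Four bonds change. C4-N2 forms and C4-O8 breaks, the two changes at the ring carbon. The other two sit at C9: O8-C9 rises to a double bond and C9-N2 drops to a single bond.

The product is a neutral tertiary amide. New in it are the C4-N2 bond and the carbonyl group O8-C9. N2 now bears the methyl group, the phenyl ring and C9, and O8 is bonded to C9 alone.

Barriers from the reactant at its lowest located minimum, in electronic energy, in the gas phase, on geometries optimised at B3LYP-D3(BJ)/def2-SVP. At B3LYP-D3(BJ)/def2-SVP this step's barrier is 42.5 kcal/mol, at B3LYP-D3(BJ)/def2-TZVP 42.3 kcal/mol: a move by -0.2 kcal/mol. That move has a median of -0.5 kcal/mol in its class (102 steps computed alike) and runs from -1.8 kcal/mol to +0.1 kcal/mol in eight of ten: this step lies inside that span. Between B3LYP-D3(BJ)/def2-SVP and B3LYP-D3(BJ)/def2-TZVP the class's median move is small, -0.5 kcal/mol: on a next step of this class computed alike it is the allowance that counts: 1.3 kcal/mol around the barrier at B3LYP-D3(BJ)/def2-SVP with the median added, as in eight of ten or more of these steps. Tried on this step: 42.0 kcal/mol expected, 42.3 kcal/mol found at B3LYP-D3(BJ)/def2-TZVP: off by 0.3 kcal/mol, inside the allowance.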